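In the reactant `Fc1c(F)c(F)c([CH2:4][C:2]Cl)c(F)c1F`, the carbon C2 bears a chlorine atom and is otherwise bonded to C4 alone, while C4 is a methylene carbon that carries H4, a second hydrogen and a pentafluorophenyl ring. The product is `Fc1c(F)c(F)c(/[CH:4]=[CH:2]/Cl)c(F)c1F`. As drawn, from left to right, this step is a 1,2-shift of hydrogen in a singlet carbene. The reactant is a chlorocarbene with C2 as its carbene carbon, and the product is a chloroalkene in which C4 and C2 are the two alkene carbons. The H4-C2 bond is new on the product side, and the H4-C4 bond is gone: H4 passes from C4 to C2. C4-C2, drawn as a single bond in the reactant, rises to a double bond in the product. In the product, C2 bears chlorine and the former H4, and C4 bears one hydrogen and the ring. Across C4-C2 the drawing sets chlorine and the ring trans to each other, which places H4 trans to the hydrogen on C4. Neither molecule carries a formal charge. Only the level of the energy changes: the geometries are those of B3LYP-D3(BJ)/def2-SVP; each reaction energy is taken between the reactant and the product, each at its lowest located minimum; the energies are electronic, in the gas phase. This step's reaction energy is -63.1 kcal/mol at B3LYP-D3(BJ)/def2-SVP and -58.3 kcal/mol at ωB97M-V/def2-TZVP: a shift of +4.8 kcal/mol. Among the 117 steps counted for this class, shifts run from +2.6 kcal/mol to +5.4 kcal/mol in eight cases of ten, with a median of +3.7 kcal/mol; this step, one of those counted, lies inside that span. With a further step of this class in hand, add 3.7 kcal/mol to the value at B3LYP-D3(BJ)/def2-SVP, and the result estimates its reaction energy at ωB97M-V/def2-TZVP, allowing 1.7 kcal/mol, that span's farthest reach from its median; the margin tells how well the one level can stand in for the other in this class, not how accurate either is. Worked on this step, -63.1 kcal/mol plus 3.7 kcal/mol makes -59.4 kcal/mol, where ωB97M-V/def2-TZVP gives -58.3 kcal/mol; the difference, 1.1 kcal/mol, is inside the margin.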